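What happens to the bonds of the four-membered ring in `C[C:5]1(C)[O:7][CH:6]=[C:9]1c1ccc(F)cc1>>C[C:5](C)=[C:9](c1ccc(F)cc1)[CH:6]=[O:7]`, and what does the step cost in energy?

The ring holds C5, O7, C6 and C9. C5 carries two methyl groups and is joined to O7 and to C9. C6 carries one hydrogen and is joined to O7. C9 carries the para-fluorophenyl group, and C6-C9 is the double bond of the ring. The step drawn here, read from left to right, is a four-electron ring opening of a 2H-oxete.

As drawn, one bond breaks, O7-C5, and no new pair of atoms becomes bonded. C6-C9 drops to a single bond. O7-C6 rises to a double bond, and C9-C5 rises to a double bond. The product is open-chain: C5 with its two methyl groups is doubly bonded to C9, and C6 with O7 forms a carbonyl group on C9.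

Bond orders are Wiberg bond orders in the IAO basis and charges are IAO charges, at B3LYP-D3(BJ)/def2-SVP. The questions are then these. How long is O7-C5 at the transition state, and where does that point lie between the two ends of the path? What bond orders do the three other bonds have there? What charges do the two ends of the breaking bond carry?

The optimised reactant has O7-C5 measuring 1.50 Å at the reactant end of the path. The saddle point shows O7-C5 measuring 2.08 Å at the transition state and O7-C5 with a bond order of 0.41. O7-C5 stands at 58% of its change in bond order, and the transition state is central. Around the ring, the calculation shows O7-C6 with a bond order of 1.42 at the transition state, C9-C5 with a bond order of 1.15 and C6-C9 with a bond order of 1.43.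

Now the two ends of the breaking bond. The reactant carries O7 with a charge of -0.37 e at the reactant end of the path and C5 with a charge of 0.26 e. The saddle point carries O7 with a charge of -0.46 e at the transition state and C5 with a charge of 0.27 e.

Does the path divide into separate stages? The path runs in one stage.

How high is the climb, and where does the step end? Unless something else is named, an energy here is an electronic energy with zero-point energy at ωB97M-V/def2-TZVP on geometries from B3LYP-D3(BJ)/def2-SVP in the gas phase and a barrier is counted from the minimum at the reactant end of the path. The calculation gives a barrier of 26.5 kcal/mol at ωB97M-V/def2-TZVP//B3LYP-D3(BJ)/def2-SVP in the gas phase, in electronic energy with zero-point energy, above the minimum at the reactant end of the path. The step closes with a -17.6 kcal/mol reaction energy at ωB97M-V/def2-TZVP//B3LYP-D3(BJ)/def2-SVP in the gas phase, in electronic energy with zero-point energy, between the minima at the two ends of the path.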